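Question: for the step `[H]/[N:1]=[N:8]\C[CH:6](C)[CH:3](C)[NH2:2]>>[H]/[N:2]=[CH:3]/C.C[CH:6]1C[N:8]1[NH2:1]`, how high is the barrier, where does H2 stand at the saddle point, and how far along the path does that saddle point lie?

On seeing the structures, the forecaster pictured one cyclic reorganisation in which a hydrogen passes between two nitrogens while the carbon skeleton comes apart. Read off the drawing, the reactant `[H]/[N:1]=[N:8]\C[CH:6](C)[CH:3](C)[NH2:2]` carries an amino group on C3 and an azo group that is joined through a methylene carbon to C6. The amine nitrogen N2 gives up H2 and the terminal azo nitrogen N1 takes it. The bond C6-C3 breaks, and the bond C6-N8 forms. The products are the imine `[H]/N=C/C` and `CC1CN1N`, a three-membered ring with an amino group on its nitrogen. The reacting atoms form a ring of six atoms at the transition state.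

The forecaster reasoned that cleaving a saturated carbon-carbon bond would be costly and that the developing double bond at C3 would repay only part of it. It reasoned that closing a small ring would add to the cost already at the saddle point. The forecaster thought that the methyl groups on C3 and C6 would help somewhat but could not remove this cost. Against that, the forecaster judged the passage of a hydrogen between two nitrogens to be intrinsically easy, with the azo nitrogen expected to accept it well. From this balance it expected a high barrier. The forecaster argued that the hard events would be the skeletal ones, so the hydrogen should sit roughly midway between the two nitrogens. It expected the hydrogen to stay slightly closer to N2, since its motion should trail the heavy atoms a little. The saddle point as a whole was expected to be central on the path.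

Now the geometry. On the acceptor side, the optimised saddle point has N1-H2 at 1.27 Å at the transition state; the forecast of 1.35 Å for N1-H2 came out 0.08 Å too long, which counts as a hit. On the donor side, the same structure shows H2-N2 at 1.29 Å, and the forecast of 1.22 Å for H2-N2 came out 0.07 Å too short, which counts as a hit. The two skeletal bonds stand with C6-C3 at 2.51 Å and C6-N8 at 2.09 Å. The motion across the saddle point has a single imaginary frequency of 1344i cm-1.

How far have the bonds come? A convention is needed for that: by bond order is meant the Wiberg bond order in the IAO basis, by charge the IAO charge, at B3LYP-D3(BJ)/def2-SVP. For the hydrogen, H2-N2 has made 55% of its change in bond order at the transition state, and N1-H2 has made 53% of its change in bond order. For the skeleton, C6-C3 has made 69% of its change in bond order, and C6-N8 has made 37% of its change in bond order. Over the whole set, the four forming and breaking bonds have made 54% of their change in bond order on average. As to the place of the saddle point, the blind forecast that the transition state would be central holds: the saddle point is central.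

The energy remains, and its convention comes with it: what follows is electronic energy at ωB97M-V/def2-TZVP on geometries from B3LYP-D3(BJ)/def2-SVP in the gas phase wherever nothing else is named, with each barrier counted from the minimum at the reactant end of the path. The calculation finds a barrier of 79.6 kcal/mol in electronic energy above the minimum at the reactant end of the path at ωB97M-V/def2-TZVP//B3LYP-D3(BJ)/def2-SVP in the gas phase. The blind forecast of 48.0 kcal/mol for the barrier in electronic energy above the minimum at the reactant end of the path at ωB97M-V/def2-TZVP//B3LYP-D3(BJ)/def2-SVP in the gas phase came out 31.6 kcal/mol too low.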